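A chlorine-bearing aromatic ring and a fused ring flank the moving bond in case A, `[cH:7]1[c:9]([c:4]([Cl:2])cnc1NC(=O)[C@H]1CCC[C@@H](NC(=O)C)C1)-[c:10]1[cH:6]nc2[n:8]1[CH2:5]C(C2)(C)C`, and in case B, `[c:16]1(cc(C(=O)N2[C@@H]3CC(C[C@](C3)(C)C2)(C)C)c(OC)[cH:11][c:13]1-[c:12]1[c:14]2c(ccc[cH:15]2)s[cH:18]1)Cl`. Next to the axis of case A, C4 bears a chlorine, C7 bears a hydrogen, N8 belongs to a fused ring and C6 bears a hydrogen. Around C12-C13 of case B, C16 bears a chlorine, C11 bears a hydrogen, C14 belongs to a fused ring and C18 bears a hydrogen. The pattern at the axis is alike in both drawings: each molecule pairs a six-membered aromatic ring with a five-membered aromatic ring that carries a further ring.

The step, each time, is the passage of two linked aromatic rings through one plane.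

What differs lies in the ring systems themselves. In case A the axis carbon C10 sits in an imidazole ring, and N8 is shared with a saturated ring; the carbon of that ring bonded to N8 carries H5, and the next carbon along carries two methyl groups. In case B the axis carbon C12 sits in a thiophene ring, C18 is bonded to sulfur, and C14 is shared with a benzene ring, whose carbon bonded to C14 carries H15. The chlorine-bearing rings also differ: case A has a pyridine ring, with C7 bonded to a carbon carrying an amide nitrogen, and case B has a benzene ring, with C11 bonded to a carbon carrying a methoxy group.

The energies and structures are those of a neural network potential, OrbMol v2. In the flat form of case A N8 lines up with C7, and C6 with C4. At the saddle point the angle between the two ring planes of case A comes to 6°; it is about 30° in the form it leaves and about 35° in the form it reaches. On the edge where N8 of case A faces C7, the closest contact at the transition state is H5···H7 at 1.84 Å, and on the edge where C6 of case A faces C4, the closest contact at the transition state is H6···Cl2 at 2.53 Å. C10-C9 of case A keeps the value 1.46 Å from start to end.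

The potential was trained to match ωB97M-V in def2-TZVPD. At the saddle point C14 of case B faces C11 and C18 faces C16. The angle between the two ring planes of case B moves from about 60° through 1° in the transition state to about 55°. On the edge where C14 of case B faces C11, the closest contact at the transition state is H15···H11 at 1.61 Å.

Gas-phase electronic energy is meant, counted from the starting minimum. The first rotation requires a climb of 1.9 kcal/mol to the saddle point for case A. Each barrier comes from one starting conformer only. The end minus the start of case A comes to 0.2 kcal/mol, and the two count as level. The second rotation meets a barrier of 11.1 kcal/mol for case B. A single transition state was located for each molecule, and more may exist. The end of case B lies at 0.4 kcal/mol against the start, which counts as level.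

Which rotation climbs the higher barrier? Case A passes over a barrier 9.2 kcal/mol lower than that of case B. Away from the moving bond, case A carries a cyclohexane ring with an acetylated amine on its amide, and case B carries a bridged bicyclic amide with three methyl groups. The molecules differ in more than the groups next to the axis.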